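`COC(=O)C[N+:5](=[CH2:2])[O-:4].O=C[CH:7]=[CH2:8]`

Five atoms make up the ring in which the bonds change: C2, N5 and O4 from one partner, C7 and C8 from the other. The reaction as drawn is `COC(=O)C[N+:5](=[CH2:2])[O-:4].O=C[CH:7]=[CH2:8]>>COC(=O)C[N:5]1[CH2:2][C@H:7](C=O)[CH2:8][O:4]1`. As drawn, from left to right, this step is a 1,3-dipolar cycloaddition of a nitrone to an alkene.

Take the nitrone, `[CH2:2]=[N+:5]([O-:4])CC(=O)OC`. N5 carries the formal positive charge. It is double-bonded to the methylene carbon C2 and single-bonded to O4, which carries the formal negative charge. A third bond from N5 goes to a methylene group that leads on to the methyl ester. The alkene is `[CH2:8]=[CH:7]C=O`: C7 bears the formyl group and is double-bonded to C8, a methylene end. So C2 and O4 are the two ends of the three-atom unit of the nitrone, and C7 and C8 are the two ends of the double bond of the alkene.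

In the product `COC(=O)C[N:5]1[CH2:2][C@H:7](C=O)[CH2:8][O:4]1`, C2 is joined to C7 and O4 to C8, so the five atoms close into a ring. N5 stands in that ring between C2 and O4, with the ester arm still on it, and the formyl group stays on C7. Two bonds form, C2-C7 and O4-C8. C2-N5 drops to a single bond, and C7-C8 drops to a single bond. The formal charges on N5 and O4 are gone in the product as drawn. The calculation follows the exo, s-trans transition state, with formyl as the reference group on the alkene.

Two conventions come in here. By bond order is meant the Wiberg bond order in the IAO basis, by charge the IAO charge. The level is B3LYP-D3(BJ)/def2-SVP in the gas phase, the energies are given in electronic energy and a barrier is counted from the complex of the two partners, unless something else is named.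

The pairs to watch along the path are C2 with C7 and O4 with C8. Once 1% of the stretch of the path in which the bonds change lies behind, the electronic energy at B3LYP-D3(BJ)/def2-SVP in the gas phase has come to 4.9 kcal/mol above the complex of the two partners; C2-C7 measures 2.91 Å (bond order 0.04), O4-C8 measures 2.52 Å (0.09).

Where does the transition state lie? The transition state comes at 53% of the stretch of the path in which the bonds change.

How high does it stand? The calculation finds a barrier of 12.4 kcal/mol above the complex of the two partners, in electronic energy at B3LYP-D3(BJ)/def2-SVP in the gas phase. Beside it stands a barrier of 12.9 kcal/mol above the complex of the two partners, in electronic energy at ωB97M-V/def2-TZVP//B3LYP-D3(BJ)/def2-SVP in the gas phase.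

What distances do C2-C7 and O4-C8 have there? Once 53% of the stretch of the path in which the bonds change lies behind, the electronic energy at B3LYP-D3(BJ)/def2-SVP in the gas phase has come to 12.4 kcal/mol above the complex of the two partners; C2-C7 measures 2.27 Å (bond order 0.32), O4-C8 measures 1.99 Å (0.42).

How far have those two bonds come at this point, counted in bond order? At the transition state the two forming bonds stand, on average, at 38% of their change in bond order; under 40% counts as early and over 60% as late, so it is early; the per cent of the stretch measures something else, the place on the way. The path runs in one stage.

C2-C7 and O4-C8 are the bonds to read once more. Once 75% of the stretch of the path in which the bonds change lies behind, the electronic energy at B3LYP-D3(BJ)/def2-SVP in the gas phase has come to 5.7 kcal/mol above the complex of the two partners; C2-C7 measures 2.00 Å (bond order 0.63), O4-C8 measures 1.75 Å (0.71). At 75% of that stretch the path is not yet at its end: the energy there lies 25.3 kcal/mol above the minimum at the product end of the path. The step carries a -19.6 kcal/mol reaction energy between the minima at the two ends of the path, in electronic energy at B3LYP-D3(BJ)/def2-SVP in the gas phase.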